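`O=[S:4]1(=O)[CH2:9][C:3](C(F)F)=[CH:1][C@H:5]1c1ccccc1>>O=[S:4]=O.FC(F)[C:3](=[CH2:9])/[CH:1]=[CH:5]\c1ccccc1`

`O=[S:4]1(=O)[CH2:9][C:3](Cl)=[CH:1][C@H:5]1c1ccccc1>>O=[S:4]=O.Cl[C:3](=[CH2:9])/[CH:1]=[CH:5]\c1ccccc1`

The two reactions shown share their class: either one, taken from left to right as drawn, is a cheletropic loss of sulfur dioxide from a 3-sulfolene to a diene.

Both the difluoromethyl member and the chloro member start from a single molecule on the left-hand side: a five-membered ring of S4, C9, C3, C1 and C5, with two oxygen atoms on S4 and a phenyl group on C5. Both end with two molecules on the right-hand side: sulfur dioxide, identical for the two members, and an open-chain diene whose carbon backbone runs C9, C3, C1, C5, with the phenyl group on C5. One description of the bond changes serves for both reactions. C9-S4 breaks and C5-S4 breaks, so the ring is gone and S4 is bonded to its two oxygen atoms alone. C9-C3 rises to a double bond, C1-C5 rises to a double bond, and C3-C1 drops to a single bond. The one group that differs stands on C3: a difluoromethyl group in the difluoromethyl member, a chloro group in the chloro member. On the left-hand side, C3 is a ring atom joined to C9 and C1, so the group sits on an atom whose bonds change. On the right-hand side it sits on that same C3, an inner carbon of the diene between the methylene end C9 and C1. The two breaking bonds lie further off: S4 is separated from C3 by C9 on one side of the ring, and by C1 and C5 on the other.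

Two reaction energies within 1.0 kcal/mol of each other are too close to call; otherwise the more negative one is named as the lower; right-hand side less left-hand side, taken between the separate, relaxed molecules of the two sides: that is either member's reaction energy; the structures of reactants and products were optimised once, at B3LYP-D3(BJ)/def2-SVP, and their harmonic frequencies come from that level too; the level B3LYP-D3(BJ)/def2-SVP and the gas phase are common to the four reaction energies; a molecule's zero-point-corrected energy takes in, beside the electronic energy, the energy that its harmonic vibrations keep at absolute zero.

In electronic energy the reaction energy of the difluoromethyl member is 10.3 kcal/mol and that of the chloro member 9.2 kcal/mol: the chloro member is lower in reaction energy by 1.1 kcal/mol.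

The difluoromethyl member's reaction energy in the zero-point-corrected energy amounts to 7.0 kcal/mol, the chloro member's to 5.8 kcal/mol; the chloro member's reaction energy is the lower of the two, by 1.2 kcal/mol.

Run the chloro member's reaction forwards and the difluoromethyl member's backwards, on paper: the energy of that exchange is the chloro member's reaction energy less the difluoromethyl member's.

The difluoromethyl member's reaction energy shifts by -3.3 kcal/mol between electronic energy and the zero-point-corrected energy; the chloro member's shifts by -3.4 kcal/mol; with its sign, the difference is -1.1 kcal/mol before and -1.2 kcal/mol after the change, 0.1 kcal/mol apart.

From 285 reactions of this class 365 pairs were formed and counted: a pair's difference changes by a median of 0.1 kcal/mol, against 3.4 kcal/mol for a reaction energy alone, both as sizes; in eight pairs out of ten the change is 0.3 kcal/mol or less; for the 269 pairs that can be ranked in electronic energy, the ranking in the zero-point-corrected energy is the same in 264, reversed in none and too close to call in 5; this pair was itself counted.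

If a further pair from the class is to be judged, the difference in electronic energy serves as the estimate in the zero-point-corrected energy, to within 0.3 kcal/mol eight times out of ten; of the 269 ranked pairs the ranking survives in 264; one reaction energy alone shifts by 3.4 kcal/mol in the median, at least double the 0.1 kcal/mol of a difference; what is measured is the change of the kind of energy, not the error of the harmonic treatment.

The rule, applied to this pair, misses by 0.1 kcal/mol, within the 0.3 kcal/mol allowed; and the chloro member keeps the lower reaction energy from electronic energy to the zero-point-corrected energy.

How often such an estimate holds was counted on some computed cases of the class; for further cases it may hold less often.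

The electronic reaction energies are better taken from ωB97M-V/def2-TZVP, which on the same geometries gives +18.5 kcal/mol for the difluoromethyl member and +17.3 kcal/mol for the chloro member.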